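What could the forecaster see? It could see the structures, the bonds that change, the level and the medium. It could see no energy, no length and no bond order of the calculation. So the first thing to set down is the drawing: `O=C1CC[N+:3](=[CH2:1])[N-:2]1.CC(=O)[C:4](C)=[CH2:6]>>CC(=O)[C@:4]1(C)[N:2]2C(=O)CC[N:3]2[CH2:1][CH2:6]1`. The step drawn here, read from left to right, is a 1,3-dipolar cycloaddition of an azomethine imine to an alkene. Partner A is `[CH2:1]=[N+:3]1CCC(=O)[N-:2]1`, which bears C1, N2 and N3, and partner B is `[CH2:6]=[C:4](C)C(C)=O`, which bears C4 and C6.

What can be read off these structures? In partner A, C1 is a methylene end on N3, the atom with the positive charge, and N2 has the negative charge and the ring carbonyl beside it. In partner B, C4 holds an acetyl group and a methyl group, and C6 is a terminal methylene. Two bonds form, C1-C6 and N2-C4. C1-N3 drops to a single bond, and C6-C4 drops to a single bond. In the drawn product two five-membered rings share an edge.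

From there the forecaster had to reason without numbers. The forecaster reasoned that the filled orbital of partner A would feed the empty orbital of partner B. That empty orbital should have its largest lobe on C6. The forecaster mistook C1 for the better donor end of partner A, which in an azomethine imine is the terminal nitrogen, here N2. The forecaster concluded that C1-C6 should be ahead of N2-C4 at the transition state. N2-C4 was expected to be considerably longer because C4 would become a quaternary centre and the ring carbonyl would reduce the nucleophilicity of N2. The forecaster judged that the transition state would be early. The forecaster pictured the alkene as only partly pyramidalized at that point. For the barrier, the reactivity of the dipole and the activation of partner B should help. The new quaternary centre should work against them. The forecaster weighed these against each other to reach one figure.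

What has to be known first is where the two new bonds stand at the saddle point. The optimised structure has C1-C6 measuring 2.06 Å at the transition state. The forecast of 2.15 Å for C1-C6 came out 0.09 Å too long, which counts as a hit. The same geometry has N2-C4 measuring 2.46 Å. As to that distance, the forecast of 2.55 Å for N2-C4 came out 0.09 Å too long, which counts as a hit. The yardstick for these distances is the finished product, with C1-C6 measuring 1.53 Å at the product end of the path beside N2-C4 measuring 1.47 Å.

A distance leaves one more thing to ask, and a second measure is needed for it. By bond order is meant the Wiberg bond order in the IAO basis, at B3LYP-D3(BJ)/def2-SVP. How far has each new bond come? The optimised structure holds a C1-C6 bond order of 0.46 at the transition state and an N2-C4 bond order of 0.19. On the scale from start to end, C1-C6 stands at 45% of its change in bond order, and N2-C4 stands at 20% of its change in bond order. The two forming bonds have made 33% of their change in bond order on average. And what of the two bonds drawn double in the partners? The saddle point has a C1-N3 bond order of 1.34 and a C6-C4 bond order of 1.46. The blind forecast that the transition state would be early holds: the saddle point is early.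

That leaves the energy, and a convention has to come before any figure. Unless the sentence names something else, read every energy as free energy (low modes after Grimme, 1 atm) at ωB97X-D/def2-TZVP on geometries from B3LYP-D3(BJ)/def2-SVP in the gas phase and every barrier as measured from the complex of the two partners. What does it take to bring each partner into its shape at the saddle point? The calculation assigns 12.5 kcal/mol of electronic energy to distort partner A into its transition-state shape at B3LYP-D3(BJ)/def2-SVP in the gas phase. Partner B asks for 10.6 kcal/mol of electronic energy to distort partner B into its transition-state shape at B3LYP-D3(BJ)/def2-SVP in the gas phase. Against these stands an electronic interaction energy of -26.2 kcal/mol between the two distorted partners at the transition state at B3LYP-D3(BJ)/def2-SVP in the gas phase. And the step from end to end? It comes to a reaction energy of -27.2 kcal/mol in free energy (low modes after Grimme, 1 atm) between the minima at the two ends of the path at ωB97X-D/def2-TZVP//B3LYP-D3(BJ)/def2-SVP in the gas phase.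

How high, then, is the climb itself? The computed path has a barrier that comes to 16.3 kcal/mol in free energy (low modes after Grimme, 1 atm) above the complex of the two partners at ωB97X-D/def2-TZVP//B3LYP-D3(BJ)/def2-SVP in the gas phase. The blind forecast of 18.5 kcal/mol for the barrier in free energy (low modes after Grimme, 1 atm) above the complex of the two partners at ωB97X-D/def2-TZVP//B3LYP-D3(BJ)/def2-SVP in the gas phase came out 2.2 kcal/mol too high. This step's numbers are for its exo transition state.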